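Groups at the reacting atoms, read off the drawing `C[C:7]1=[C:1](C2CCCC2)[CH2:5][CH:10]=[CH:6][CH2:9]1>>C[c:7]1[c:1](C2CCCC2)[cH:5][cH:10][cH:6][cH:9]1.[H][H]`: the methyl group stands on C7, next to the methylene carbon C9, and the cyclopentyl group on C1, next to the methylene carbon C5. The step drawn here, read from left to right, is a loss of dihydrogen from a cyclohexa-1,4-diene to an arene. C5 and C9 stand opposite each other in the six-membered ring of the reactant, and each bears two hydrogens and no other substituent. The reacting hydrogens are H5 on C5 and H9 on C9. C5 is bonded to C1 and C10, C9 to C7 and C6. The two ring double bonds are C1-C7, with both its carbons substituted, and C6-C10, whose carbons each bear one hydrogen. Two bonds break, H5-C5 and C9-H9, and one forms, H5-H9, the bond of the dihydrogen molecule. What is new in the product is the arene ring: C5 and C9 now bear one hydrogen each, C5-C1, C5-C10, C7-C9 and C9-C6 gain double-bond character, and C1-C7 and C6-C10 are no longer drawn as isolated double bonds. The two barriers told here count from the reactant at its lowest located minimum; in this class one molecule passes through the saddle point; all at B3LYP-D3(BJ)/def2-SVP, geometries and harmonic frequencies too, as an ideal gas at 298.15 K and 1 atm. To reach a free energy of activation the electronic barrier is corrected for zero-point energy, for thermal enthalpy and, through minus the temperature times its change, for entropy. The electronic barrier of this step, 45.0 kcal/mol, becomes 40.5 kcal/mol in free energy: the correction amounts to -4.5 kcal/mol. Over 107 counted steps of the class: a median correction of -4.0 kcal/mol, -4.4 kcal/mol to -3.6 kcal/mol for four in five; this step's correction lies under that range. With only the electronic barrier of a further step in hand: take off 4.0 kcal/mol, keep 0.4 kcal/mol as margin; at least four of five counted steps lay inside. Applied here the rule yields 41.0 kcal/mol, the calculation 40.5 kcal/mol; that leaves 0.5 kcal/mol, which is outside the margin.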